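`c1ccc([N+:4](=[CH2:1])[O-:8])cc1.O=C[CH:2]=[CH2:3]>>O=C[C@@H:2]1[CH2:1][N:4](c2ccccc2)[O:8][CH2:3]1`

`c1ccc([N+:4](=[CH2:1])[O-:8])cc1.O=[N+]([O-])[CH:2]=[CH2:3]>>O=[N+]([O-])[C@@H:2]1[CH2:1][N:4](c2ccccc2)[O:8][CH2:3]1`

The two reactions shown share their class: either one, taken from left to right as drawn, is a 1,3-dipolar cycloaddition of a nitrone to an alkene.

The single change between the two drawings is the group on C2: a formyl group in the formyl member, a nitro group in the nitro member. On the left-hand side of each reaction stand two molecules. One is the nitrone shared by both members, with a phenyl group on N4, the methylene carbon C1 doubly bonded to N4, and O8 bearing a negative formal charge beside the positive N4. The other is a terminal alkene, its double bond running between C2 and C3, with C3 a methylene end and C2 the carbon that bears the varied group. On the right-hand side stands one molecule, with a five-membered ring of C1, C2, C3, O8 and N4. Two bonds are new there: C1-C2 forms and O8-C3 forms. C1-N4 drops to a single bond, C2-C3 drops to a single bond, and the formal charges on N4 and O8 are gone. The varied group sits directly on C2 on both sides, an atom whose bonds change; on the right-hand side that atom is the ring member between C1 and C3.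

Reactants and products keep their gas-phase structures, and the solvent model is applied to these in a single-point calculation; a difference of 1.0 kcal/mol or less is too close to call; above that, the lower reaction energy is the more negative or less positive one; the reaction energies compared are electronic ones, from the single level B3LYP-D3(BJ)/def2-SVP; right-hand side less left-hand side, taken between the separate, relaxed molecules of the two sides: that is either member's reaction energy.

The reaction energies in the gas phase are -32.6 kcal/mol (the formyl member) and -37.2 kcal/mol (the nitro member); the difference comes to 4.6 kcal/mol, and the lower value belongs to the nitro member.

In a conductor-like polarizable continuum model of toluene the formyl member shows a reaction energy of -31.1 kcal/mol, the nitro member one of -35.5 kcal/mol; the nitro member's reaction energy is the lower of the two, by 4.4 kcal/mol.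

On paper, the nitro member's reaction forwards and the formyl member's backwards add up to an exchange, whose energy is the nitro member's reaction energy less the formyl member's.

The formyl member's reaction energy shifts by +1.5 kcal/mol between the gas phase and the conductor-like model of toluene; the nitro member's shifts by +1.7 kcal/mol; the difference between the two changes by 0.2 kcal/mol, from -4.6 kcal/mol to -4.4 kcal/mol.

For this class the count runs over 542 pairs, which draw on 654 reactions: the median shift of a reaction energy is 2.2 kcal/mol in size, the median change of a difference 0.4 kcal/mol; eight in ten differences change by 0.8 kcal/mol or less; ranking is possible in the gas phase for 389 pairs: in the conductor-like model of toluene the ranking comes out the same in 359, opposite in none, too close to call in 30; this pair is one of the pairs counted for the class.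

Given a further pair from this class, take the difference in the conductor-like model of toluene to be its value in the gas phase: within 0.8 kcal/mol of that value eight times out of ten; of the 389 ranked pairs the ranking survives in 359; a difference changes by 0.4 kcal/mol in the median, a reaction energy on its own shifts by 2.2 kcal/mol: at least twice as much; the counts compare one setting with the other and give no verdict on the continuum model.

Held against that rule, this pair's difference changes by 0.2 kcal/mol, within the rule's 0.8 kcal/mol; and the nitro member keeps the lower reaction energy from the gas phase to the conductor-like model of toluene.

How often such an estimate holds was counted on some computed cases of the class; for further cases it may hold less often.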